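The bonds that have to be made and broken can be read from the labelled reaction `C[C:3]1=[CH:9][S:7][C@@H:5]1Br>>C/[C:3]([CH:9]=[S:7])=[CH:5]\Br`. S7-C5 breaks, and the ring opens. C9-C3 drops to a single bond. S7-C9 rises to a double bond, and C3-C5 rises to a double bond. The bromine atom stays on C5 and the methyl group stays on C3. The ring of the drawn reactant has four members, and the open product has no ring.

As drawn, from left to right, this step is a four-electron ring opening of a 2H-thiete.

How high is the saddle point of this opening? Is that height one number, or does it shift with the kind of energy quoted and with the level of theory applied to the same geometries? And where does the open product lie relative to the ring?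

An energy needs a convention before it means anything: unless something else is named, barriers are counted from the reactant at its lowest located minimum and given in electronic energy, in the gas phase, at ωB97M-V/def2-TZVP//B3LYP-D3(BJ)/def2-SVP. On that footing, the calculation finds a barrier of 26.6 kcal/mol in electronic energy above the reactant at its lowest located minimum at ωB97M-V/def2-TZVP//B3LYP-D3(BJ)/def2-SVP in the gas phase.

The bare electronic energy is only the start of a ladder of quantities. Its next rung is a barrier of 25.6 kcal/mol in electronic energy with zero-point energy above the reactant at its lowest located minimum at ωB97M-V/def2-TZVP//B3LYP-D3(BJ)/def2-SVP in the gas phase. Then comes a barrier of 25.5 kcal/mol in enthalpy above the reactant at its lowest located minimum at ωB97M-V/def2-TZVP//B3LYP-D3(BJ)/def2-SVP in the gas phase. The geometry's own level offers a parallel view of this rung: at B3LYP-D3(BJ)/def2-SVP in the gas phase, enthalpy in place of electronic energy lowers the barrier, counted from the reactant at its lowest located minimum, by 1.1 kcal/mol.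

The ladder continues with a barrier of 25.5 kcal/mol in free energy (harmonic, 1 atm) above the reactant at its lowest located minimum at ωB97M-V/def2-TZVP//B3LYP-D3(BJ)/def2-SVP in the gas phase. The parallel view reappears here, since at B3LYP-D3(BJ)/def2-SVP in the gas phase, free energy (harmonic, 1 atm) in place of electronic energy lowers the barrier, counted from the reactant at its lowest located minimum, by 1.1 kcal/mol.

The treatment of low modes after Grimme gives each vibration an entropy between that of a harmonic oscillator and that of a free rotor, nearer the rotor the softer the vibration, and it leaves zero-point energy and enthalpy harmonic. With that treatment, the step shows a barrier of 25.5 kcal/mol in free energy (low modes after Grimme, 1 atm) above the reactant at its lowest located minimum at ωB97M-V/def2-TZVP//B3LYP-D3(BJ)/def2-SVP in the gas phase.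

The standard state is the remaining choice. Its change, with harmonic modes, gives a barrier of 25.5 kcal/mol in free energy (harmonic, 1 M) above the reactant at its lowest located minimum at ωB97M-V/def2-TZVP//B3LYP-D3(BJ)/def2-SVP in the gas phase. In the parallel view, at B3LYP-D3(BJ)/def2-SVP in the gas phase, free energy (harmonic, 1 M) in place of electronic energy lowers the barrier, counted from the reactant at its lowest located minimum, by 1.1 kcal/mol. With both choices applied, the opening has a barrier of 25.5 kcal/mol in free energy (low modes after Grimme, 1 M) above the reactant at its lowest located minimum at ωB97M-V/def2-TZVP//B3LYP-D3(BJ)/def2-SVP in the gas phase.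

The geometries now stay fixed and the electronic method changes. With the saddle point and the minima on both sides kept as optimised at B3LYP-D3(BJ)/def2-SVP, the barrier in electronic energy above the reactant at its lowest located minimum in the gas phase comes to 19.6 kcal/mol at B3LYP-D3(BJ)/def2-SVP, 25.0 kcal/mol at M06-2X/6-31G(d), 24.2 kcal/mol at PBE0-D3(BJ)/def2-TZVP, 25.2 kcal/mol at ωB97X-D/def2-SVP and 26.6 kcal/mol at ωB97M-V/def2-TZVP. Three shifts come with these values. For the first, in electronic energy in the gas phase, the change from B3LYP-D3(BJ)/def2-SVP to M06-2X/6-31G(d)//B3LYP-D3(BJ)/def2-SVP raises the barrier, counted from the reactant at its lowest located minimum, by 5.4 kcal/mol. For the second, in electronic energy in the gas phase, the change from B3LYP-D3(BJ)/def2-SVP to PBE0-D3(BJ)/def2-TZVP//B3LYP-D3(BJ)/def2-SVP raises the barrier, counted from the reactant at its lowest located minimum, by 4.6 kcal/mol. For the third, in electronic energy in the gas phase, the change from B3LYP-D3(BJ)/def2-SVP to ωB97X-D/def2-SVP//B3LYP-D3(BJ)/def2-SVP raises the barrier, counted from the reactant at its lowest located minimum, by 5.6 kcal/mol.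

The step ends with a -0.3 kcal/mol reaction energy in electronic energy between the minima at the two ends of the path at ωB97M-V/def2-TZVP//B3LYP-D3(BJ)/def2-SVP in the gas phase. The calculation also has a -6.5 kcal/mol reaction energy in electronic energy between the minima at the two ends of the path at B3LYP-D3(BJ)/def2-SVP in the gas phase.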